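What can be read off the drawings before any energy is known? The diene `CO[C:8]1=[CH:7]C[CH:9]=[CH:4]1` is a five-membered ring. Its methoxy group stands on C8, next to the reacting end C7; the other reacting end, C9, is bonded to C4. In `[CH2:5]=[CH:2]C=O` the aldehyde group stands on C2, and C5 is a bare methylene end. The product `CO[C:8]1=[CH:4][C@H:9]2C[C@@H:7]1[CH2:5][C@H:2]2C=O` shows what must happen: C7-C5 forms, C9-C2 forms, C8-C4 rises to a double bond, and C7-C8, C4-C9 and C5-C2 each drop to a single bond. The reacting atoms form a ring of six atoms at the transition state, which is endo with the aldehyde s-cis.

How high would the barrier be guessed from this alone? The forecaster reasoned that the methoxy group is a donor on the diene and that the aldehyde is an acceptor on the alkene. It reasoned that this pairing should shrink the orbital gap and bring the barrier below that of the unsubstituted pair. The forecaster thought that the ring locks the diene in its reactive shape, so that distortion should cost little. Two sigma bonds replace two pi bonds, so the step was expected to release much energy.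

A number means nothing until its convention is fixed: barriers are counted from the separated molecules; unless something else is named they are given in electronic energy, in the gas phase, at ωB97M-V/def2-TZVP//B3LYP-D3(BJ)/def2-SVP. Under that convention the saddle point stands as an 8.4 kcal/mol barrier in electronic energy above the separated molecules at ωB97M-V/def2-TZVP//B3LYP-D3(BJ)/def2-SVP in the gas phase. On the height, the blind forecast of 12.5 kcal/mol for the barrier in electronic energy above the separated molecules at ωB97M-V/def2-TZVP//B3LYP-D3(BJ)/def2-SVP in the gas phase was 4.1 kcal/mol too high. The two sides are separated by a -30.4 kcal/mol reaction energy in electronic energy between the separate, relaxed molecules of the two sides at ωB97M-V/def2-TZVP//B3LYP-D3(BJ)/def2-SVP in the gas phase. The blind forecast of -31.0 kcal/mol for the reaction energy in electronic energy between the separate, relaxed molecules of the two sides at ωB97M-V/def2-TZVP//B3LYP-D3(BJ)/def2-SVP in the gas phase was 0.6 kcal/mol too low, which counts as a hit.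

Is that number the only barrier of this saddle point? Zero-point energy is the vibrational energy that a molecule keeps even in its lowest state. With it the calculation has a 10.7 kcal/mol barrier in electronic energy with zero-point energy above the separated molecules at ωB97M-V/def2-TZVP//B3LYP-D3(BJ)/def2-SVP in the gas phase. The thermal terms then lead to a 9.8 kcal/mol barrier in enthalpy above the separated molecules at ωB97M-V/def2-TZVP//B3LYP-D3(BJ)/def2-SVP in the gas phase. What does the free energy say? It comes as a 24.0 kcal/mol barrier in free energy (harmonic, 1 atm) above the separated molecules at ωB97M-V/def2-TZVP//B3LYP-D3(BJ)/def2-SVP in the gas phase. Does the treatment of the low modes matter? That treatment yields a 24.1 kcal/mol barrier in free energy (low modes after Grimme, 1 atm) above the separated molecules at ωB97M-V/def2-TZVP//B3LYP-D3(BJ)/def2-SVP in the gas phase. And the standard state? There one finds a 22.1 kcal/mol barrier in free energy (harmonic, 1 M) above the separated molecules at ωB97M-V/def2-TZVP//B3LYP-D3(BJ)/def2-SVP in the gas phase.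

What do other levels make of the same geometries? Side by side, on the geometries optimised at B3LYP-D3(BJ)/def2-SVP, the saddle point's and those of the minima on both sides, the barrier in electronic energy above the separated molecules in the gas phase comes to 0.7 kcal/mol at B3LYP-D3(BJ)/def2-SVP, 5.5 kcal/mol at B3LYP-D3(BJ)/def2-TZVP, 7.6 kcal/mol at M06-2X/def2-TZVP, 9.3 kcal/mol at ωB97X-D/def2-TZVP and 8.4 kcal/mol at ωB97M-V/def2-TZVP. What remains is the medium. For the polar one, going from the gas phase to the SMD (solvation model based on density) continuum model of acetonitrile at B3LYP-D3(BJ)/def2-SVP, in electronic energy, raises the barrier, counted from the separated molecules, by 1.6 kcal/mol. For the other, going from the gas phase to the SMD (solvation model based on density) continuum model of toluene at B3LYP-D3(BJ)/def2-SVP, in electronic energy, raises the barrier, counted from the separated molecules, by 1.6 kcal/mol.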